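Which bonds have to be made and broken in `C[C@H:8]1[CH:1]=[C:2](c2ccccc2)[CH2:3][S:5]1(=O)=O>>C/[CH:8]=[CH:1]\[C:2](c1ccccc1)=[CH2:3].O=[S:5]=O`? C8-S5 breaks and C3-S5 breaks, so S5 leaves the carbon skeleton and takes its two oxygens along as sulfur dioxide. C8-C1 rises to a double bond. C2-C3 rises to a double bond. C1-C2 drops to a single bond. No pair of atoms that starts unbonded ends up bonded: every change among the carbons is a change of order between neighbours that are already joined.

What does the starting ring look like? It has five members: S5, C8, C1, C2 and C3. S5 carries two oxygens and is bonded to both C8 and C3. C8 bears a methyl group and one hydrogen, and it is a stereocentre. The one double bond of the ring joins C1 and C2. C2 bears the phenyl group, and C3 is a methylene carbon.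

What leaves the ring, and what stays? The products are the diene `[CH2:3]=[C:2](/[CH:1]=[CH:8]\C)c1ccccc1` and sulfur dioxide, `O=S=O`. The four atoms C8, C1, C2 and C3 make up the diene unit, with the methylene end at C3 and the methyl group on C8. As drawn, the methyl group and C2 stand cis across the new double bond at C8. C8 is a stereocentre no longer. The phenyl group stays on C2, and none of its bonds is among those that change.

How many steps lie between ring and products? The reaction is treated here as one step, so both sulfur-carbon bonds break in the same step, across one saddle point.

How high is that saddle point?

Energies are electronic, at B3LYP-D3(BJ)/def2-SVP; the barrier is counted from the minimum at the reactant end of the path; each number in a solvent rests on single points at the gas-phase geometries and is set against the gas phase; 0.5 kcal/mol or less counts as about the same. For this step the calculation arrives at a barrier of 23.6 kcal/mol in the gas phase.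

Acetonitrile raises the barrier by 1.4 kcal/mol in the conductor-like model and raises it by 1.5 kcal/mol in SMD. Toluene raises the barrier by 0.9 kcal/mol in the conductor-like model and raises it by 0.9 kcal/mol in SMD. Acetonitrile and toluene leave the barrier about where the other does, 0.5 kcal/mol apart, both in the conductor-like model.

Charges are IAO charges. The labelled atoms are the five ring atoms S5, C8, C1, C2 and C3: C8-S5 and C3-S5 break at them, C8-C1 and C2-C3 rise to double bonds, and C1-C2 drops to a single bond. The labelled atoms bear 0.64 e less charge, whatever its sign, at the transition state than at the reactant end of the path. In every 100 steps computed alike whose labelled atoms bear over 0.10 e less charge, signs aside, at the transition state, acetonitrile in the conductor-like model lowers the barrier in 31, raises it in 34 and leaves it about the same in 35: this step belongs to the 34 with the higher barrier; in SMD acetonitrile raises this step's barrier. B3LYP-D3(BJ)/def2-SVP puts this step's gas-phase barrier too low: on the same geometries ωB97M-V/def2-TZVP gives 38.0 kcal/mol.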